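`O=C1CC[N+:2](=[CH2:5])[N-:1]1.C[C:6]#[C:7]c1ccco1`

What does exchanging a 2-furyl group for a pentafluorophenyl group on C7 do to the ring-forming step between the two molecules below, at its barrier and at its transition state?

In `C[C:6]#[C:7]c1ccco1` a methyl group sits on C6 and the 2-furyl group on C7, joined through the ring carbon next to the ring oxygen. In `C[C:6]#[C:7]c1c(F)c(F)c(F)c(F)c1F` a ring carbon of the pentafluorophenyl group takes that place on C7, and its other five ring carbons each carry a fluorine. Both members share the partner `O=C1CC[N+:2](=[CH2:5])[N-:1]1`. There N1 carries the formal negative charge beside the ring carbonyl, while N2 carries the formal positive charge and is double-bonded to the methylene end C5.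

The reaction of the 2-furyl member is drawn as `O=C1CC[N+:2](=[CH2:5])[N-:1]1.C[C:6]#[C:7]c1ccco1>>C[C:6]1=[C:7](c2ccco2)[N:1]2C(=O)CC[N:2]2[CH2:5]1`. Two bonds form, C5-C6 and N1-C7, while C5-N2 drops to a single bond and C6-C7 drops from a triple to a double bond. The varied group therefore stands directly on an atom that gains a bond. Three questions are open. How high is the barrier in each member? Which forming bond has come further at each transition state? Where does each step end?

Unless something else is named, an energy here is an electronic energy at ωB97M-V/def2-TZVP on geometries from B3LYP-D3(BJ)/def2-SVP in the gas phase and a barrier is counted from the complex of the two partners. For the barrier, from the pentafluorophenyl member to the 2-furyl member the barrier in electronic energy above the complex of the two partners at ωB97M-V/def2-TZVP//B3LYP-D3(BJ)/def2-SVP in the gas phase goes up by 1.9 kcal/mol, from 18.3 kcal/mol to 20.2 kcal/mol.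

Now the two transition states. Bond orders are Wiberg bond orders in the IAO basis, at B3LYP-D3(BJ)/def2-SVP. The bond at the varied atom is N1-C7, and the bond to set beside it is C5-C6, two atoms away from the group at its carbon end. Here C5-C6 is further along than N1-C7 at the transition state of the pentafluorophenyl member, and C5-C6 is further along than N1-C7 at the transition state of the 2-furyl member. Along the path, the transition state is early in both members. For the geometry and the progress of these bonds, the two members are about the same in the C5-C6 distance, the N1-C7 distance and the mean share of their change in bond order that the two forming bonds have made, all at the transition state.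

How evenly do the two forming bonds change? In the calculation, the synchronicity at the transition state of the 2-furyl member, 0.64, is larger than that at the transition state of the pentafluorophenyl member, 0.57.

And where does each step end, once the new ring is closed? Here the reaction energy in electronic energy between the minima at the two ends of the path at ωB97M-V/def2-TZVP//B3LYP-D3(BJ)/def2-SVP in the gas phase for the 2-furyl member, -48.1 kcal/mol, is lower than that for the pentafluorophenyl member, -45.6 kcal/mol.

With the method that supplied the geometries, the calculation comes to a 14.8 kcal/mol barrier in electronic energy above the complex of the two partners at B3LYP-D3(BJ)/def2-SVP in the gas phase for the pentafluorophenyl member and a 15.8 kcal/mol barrier in electronic energy above the complex of the two partners at B3LYP-D3(BJ)/def2-SVP in the gas phase for the 2-furyl member.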